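`COC(=O)C[C:4](=O)[O:1]/[CH:9]=[CH:6]\[C:2](C)=[O:3]>>COC(=O)C[C:4](=O)[O:3]/[C:2](C)=[CH:6]\[CH:9]=[O:1]`

`C[C:2](=[O:3])/[CH:6]=[CH:9]\[O:1][CH:4]=O>>C/[C:2]([O:3][CH:4]=O)=[CH:6]/[CH:9]=[O:1]`

Taken from left to right as drawn, the one reaction is a 1,5-shift of an acyl group between the two oxygens of an enol ester of a 1,3-dicarbonyl compound and so is the other.

The single change between the two structures is the group on C4: the (methoxycarbonyl)methyl member carries a (methoxycarbonyl)methyl group there, the hydrogen member a hydrogen. On the left-hand side of each reaction stands an enol ester: C4 is the acyl carbon, bonded to O1; O1 is bonded to C9, C9 is double-bonded to C6, and C6 is bonded to C2, the ketone carbon that bears the methyl group and O3. On the right-hand side stands the isomeric enol ester: C4 is bonded to O3, and C9 with O1 is an aldehyde. The right-hand side has the new O3-C4 bond, and the O1-C4 bond is lost, in the same way in both members. C2-C6 rises to a double bond and C9-O1 rises to a double bond, while O3-C2 drops to a single bond and C6-C9 drops to a single bond. The changed group stands directly on C4 on each side, and C4 is an atom whose bonds change. In the (methoxycarbonyl)methyl member the methylene carbon of the group is bonded to C4, and the ester part of the group stands on that methylene carbon.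

One definition serves both members: right-hand side less left-hand side, taken between the reactant and the product, each at its lowest located minimum; structures are not part of the comparison: reactants and products are those of B3LYP-D3(BJ)/def2-SVP, and so are the harmonic frequencies; which member has the lower, that is the more negative, reaction energy is said only for differences above 1.0 kcal/mol; what is compared throughout is the reaction energy at B3LYP-D3(BJ)/def2-SVP in the gas phase; in the free energies the temperature is 298.15 K and each molecule is an ideal gas at 1 atm. In electronic energy the (methoxycarbonyl)methyl member shows a reaction energy of 2.1 kcal/mol, the hydrogen member one of 2.7 kcal/mol; the two differ by 0.6 kcal/mol: too close to call. For the reaction energy in free energy the calculation returns 3.4 kcal/mol for the (methoxycarbonyl)methyl member and 2.3 kcal/mol for the hydrogen member: the hydrogen member is lower in reaction energy by 1.1 kcal/mol. The difference, the hydrogen member's reaction energy less the (methoxycarbonyl)methyl member's, is itself a reaction energy: that of a formal exchange, the hydrogen member's reaction run forwards and the (methoxycarbonyl)methyl member's run backwards. As the kind of energy changes, the (methoxycarbonyl)methyl member's reaction energy shifts by +1.3 kcal/mol, the hydrogen member's by -0.4 kcal/mol; with its sign, the difference is +0.6 kcal/mol before and -1.1 kcal/mol after the change, 1.7 kcal/mol apart. For this class the count runs over 294 pairs, which draw on 224 reactions: the median shift of a reaction energy is 0.4 kcal/mol in size, the median change of a difference 0.4 kcal/mol; eight in ten differences change by 0.8 kcal/mol or less; of 76 pairs with a lower member in electronic energy, that member is still the lower in free energy in 54, the other one in none, and the call is too close in 22; this pair was itself counted. If a further pair from the class is to be judged, estimate the difference in free energy by the one in electronic energy; eight times out of ten the two lie within 0.8 kcal/mol; in 54 of the 76 ranked pairs the lower member stays the same; for a single reaction energy the median shift, 0.4 kcal/mol, is not above the 0.4 kcal/mol by which a difference changes; what is measured is the change of the kind of energy, not the error of the harmonic treatment. This pair: a change of 1.7 kcal/mol in the difference, outside the 0.8 kcal/mol that covers eight pairs in ten; no ranking can be given in electronic energy; in free energy the hydrogen member is the lower.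

How often such an estimate holds was counted on some computed cases of the class; for further cases it may hold less often.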